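What do people mean by "the barrier" of this step, when several numbers can be quoted for the same saddle point?

Start with what sits on the reacting atoms as drawn: `C[C:6]([O:9][C@H:1](c1cccc(F)c1)[CH:8]=[CH2:7])=[CH2:3]>>C[C:6](=[O:9])[CH2:3][CH2:7]/[CH:8]=[CH:1]\c1cccc(F)c1`. C1 carries a fluorine-bearing phenyl ring and is bonded to O9 and C8. C6 carries a methyl group and is bonded to O9. C3 and C7 are methylene ends, C3 double-bonded to C6 and C7 double-bonded to C8. In the same step C3-C7 forms and O9-C1 breaks. C6-O9 rises to a double bond, and so does C1-C8, while C3-C6 drops to a single bond and C8-C7 drops to a single bond. At the saddle point the reacting atoms form a ring of six atoms, a chair.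

As drawn, from left to right, this step is a Claisen-type [3,3]-sigmatropic rearrangement of an allyl vinyl or allyl aryl ether, sulfide or amine.

The forecaster reasoned that a chair leading to the cis double bond would need a pseudoaxial aryl group on C1, and it expected that to add to the barrier. The forecaster thought the remote fluorine would have little effect overall. The forecaster also reasoned that trading a carbon-oxygen single bond and a carbon-carbon double bond for a carbonyl and a carbon-carbon single bond should be strongly favourable. It expected further help from forming a methyl ketone and from bringing the aryl ring into conjugation. It expected some cost from the cis arrangement of the alkene.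

Now we need a convention: what follows is electronic energy at ωB97M-V/def2-TZVP on geometries from B3LYP-D3(BJ)/def2-SVP in the gas phase, with each barrier counted from the reactant at its lowest located minimum, wherever nothing else is named. Here the calculation gives a barrier that comes to 32.4 kcal/mol above the reactant at its lowest located minimum, in electronic energy at ωB97M-V/def2-TZVP//B3LYP-D3(BJ)/def2-SVP in the gas phase. The blind forecast of 31.0 kcal/mol for the barrier in electronic energy above the reactant at its lowest located minimum at ωB97M-V/def2-TZVP//B3LYP-D3(BJ)/def2-SVP in the gas phase was 1.4 kcal/mol too low, which counts as a hit.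

That is the bare electronic number, and the other kinds of energy start from it. Zero-point energy is the vibrational energy that a molecule keeps even in its lowest state, which a bare electronic energy leaves out. With that term included, the saddle point sits at a barrier that comes to 31.5 kcal/mol above the reactant at its lowest located minimum, in electronic energy with zero-point energy at ωB97M-V/def2-TZVP//B3LYP-D3(BJ)/def2-SVP in the gas phase. Enthalpy comes next, with a barrier that comes to 31.0 kcal/mol above the reactant at its lowest located minimum, in enthalpy at ωB97M-V/def2-TZVP//B3LYP-D3(BJ)/def2-SVP in the gas phase. For free energy the climb comes out as a barrier that comes to 32.9 kcal/mol above the reactant at its lowest located minimum, in free energy (harmonic, 1 atm) at ωB97M-V/def2-TZVP//B3LYP-D3(BJ)/def2-SVP in the gas phase. Treating the low modes after Grimme leads to a barrier that comes to 32.2 kcal/mol above the reactant at its lowest located minimum, in free energy (low modes after Grimme, 1 atm) at ωB97M-V/def2-TZVP//B3LYP-D3(BJ)/def2-SVP in the gas phase. The standard state is the last thing to vary. The harmonic treatment yields a barrier that comes to 32.9 kcal/mol above the reactant at its lowest located minimum, in free energy (harmonic, 1 M) at ωB97M-V/def2-TZVP//B3LYP-D3(BJ)/def2-SVP in the gas phase. The low-mode treatment yields a barrier that comes to 32.2 kcal/mol above the reactant at its lowest located minimum, in free energy (low modes after Grimme, 1 M) at ωB97M-V/def2-TZVP//B3LYP-D3(BJ)/def2-SVP in the gas phase.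

Now keep the geometries and change the method. With the saddle point and the minima on both sides kept as optimised at B3LYP-D3(BJ)/def2-SVP, the barrier in electronic energy above the reactant at its lowest located minimum in the gas phase comes to 25.6 kcal/mol at B3LYP-D3(BJ)/def2-SVP, 23.5 kcal/mol at B3LYP-D3(BJ)/6-31G(d), 27.9 kcal/mol at PBE0-D3(BJ)/def2-TZVP and 32.4 kcal/mol at ωB97M-V/def2-TZVP. Set against the geometry's own level, in electronic energy in the gas phase, the change from B3LYP-D3(BJ)/def2-SVP to B3LYP-D3(BJ)/6-31G(d)//B3LYP-D3(BJ)/def2-SVP lowers the barrier, counted from the reactant at its lowest located minimum, by 2.1 kcal/mol. Likewise, in electronic energy in the gas phase, the change from B3LYP-D3(BJ)/def2-SVP to PBE0-D3(BJ)/def2-TZVP//B3LYP-D3(BJ)/def2-SVP raises the barrier, counted from the reactant at its lowest located minimum, by 2.3 kcal/mol.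

Where does the step lead? The path ends with a -28.0 kcal/mol reaction energy between the minima at the two ends of the path, in electronic energy at ωB97M-V/def2-TZVP//B3LYP-D3(BJ)/def2-SVP in the gas phase. The same path has a -27.9 kcal/mol reaction energy between the minima at the two ends of the path, in electronic energy at B3LYP-D3(BJ)/def2-SVP in the gas phase. The step also has a -20.1 kcal/mol reaction energy between the reactant and the product, each at its lowest located minimum, in electronic energy at ωB97M-V/def2-TZVP//B3LYP-D3(BJ)/def2-SVP in the gas phase. The blind forecast of -20.0 kcal/mol for the reaction energy in electronic energy between the reactant and the product, each at its lowest located minimum at ωB97M-V/def2-TZVP//B3LYP-D3(BJ)/def2-SVP in the gas phase was 0.1 kcal/mol too high, which counts as a hit.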